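`COC(=O)[C@H]1[C@H](N(C)C)[C@H:2]2[CH:8]=[N:9][C@@H:1]1[N:7]=[N:4]2`

Reading the drawing first: the ester group sits on the ring carbon bonded to C1, and the dimethylamino group sits on the ring carbon bonded to C2. C1 and C2 are the two bridgeheads. Each holds one end of the azo bridge made of N4 and N7, and each holds one end of the imine bridge made of N9 and C8. Neither group stands on a reacting atom.

Reaction as drawn, for later reference: `COC(=O)[C@H]1[C@H](N(C)C)[C@H:2]2[CH:8]=[N:9][C@@H:1]1[N:7]=[N:4]2>>COC(=O)[C@H]1[C@H](N(C)C)[CH:2]=[CH:8][N:9]=[CH:1]1.[N:4]#[N:7]`.

As drawn, from left to right, this step is a retro-Diels-Alder loss of dinitrogen from the bicyclic adduct of an azine and an alkene.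

C2-N4 and N7-C1 break. The two nitrogens leave as `N#N`, and what stays behind is one six-membered ring, `COC(=O)[C@@H]1[CH:1]=[N:9][CH:8]=[CH:2][C@H]1N(C)C`. C2-C8 rises to a double bond, C1-N9 rises to a double bond, N4-N7 rises to a triple bond, and N9-C8 drops to a single bond.

Now for what one would expect from these structures alone. The forecaster reasoned that both bonds to the azo bridge should stretch roughly in step. It thought that the ester and dimethylamino groups would have only a mild influence. The forecaster pictured a fairly synchronous transition state with the azo unit already close to a triple bond, and it expected that to keep the barrier down. The forecaster also expected a strongly downhill reaction. It reasoned that the released dinitrogen should be exceptionally stable, that the bicyclic framework should relax to a single ring, and that the new ring should gain conjugation.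

Two things to pin down: the height of the climb and where the step ends. For everything below, energies are given in electronic energy at ωB97M-V/def2-TZVP//B3LYP-D3(BJ)/def2-SVP in the gas phase, unless something else is named, and a barrier is counted from the reactant at its lowest located minimum.

The climb to the saddle point shows up as a barrier in electronic energy above the reactant at its lowest located minimum at ωB97M-V/def2-TZVP//B3LYP-D3(BJ)/def2-SVP in the gas phase that comes to 10.8 kcal/mol.

The blind forecast of 19.0 kcal/mol for the barrier in electronic energy above the reactant at its lowest located minimum at ωB97M-V/def2-TZVP//B3LYP-D3(BJ)/def2-SVP in the gas phase was 8.2 kcal/mol too high.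

Now through the kinds of energy, starting from that bare electronic figure. Next in line stands a barrier in electronic energy with zero-point energy above the reactant at its lowest located minimum at ωB97M-V/def2-TZVP//B3LYP-D3(BJ)/def2-SVP in the gas phase that comes to 8.9 kcal/mol. After that comes a barrier in enthalpy above the reactant at its lowest located minimum at ωB97M-V/def2-TZVP//B3LYP-D3(BJ)/def2-SVP in the gas phase that comes to 9.1 kcal/mol. Then the entropy enters, with a barrier in free energy (harmonic, 1 atm) above the reactant at its lowest located minimum at ωB97M-V/def2-TZVP//B3LYP-D3(BJ)/def2-SVP in the gas phase that comes to 8.6 kcal/mol.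

Note to self on low modes after Grimme: each vibration's entropy lies between that of a harmonic oscillator and that of a free rotor, the softer the vibration the closer to the rotor, while zero-point energy and enthalpy stay harmonic.

That treatment gives a barrier in free energy (low modes after Grimme, 1 atm) above the reactant at its lowest located minimum at ωB97M-V/def2-TZVP//B3LYP-D3(BJ)/def2-SVP in the gas phase that comes to 8.7 kcal/mol. The last switch is the standard state, which gives a barrier in free energy (harmonic, 1 M) above the reactant at its lowest located minimum at ωB97M-V/def2-TZVP//B3LYP-D3(BJ)/def2-SVP in the gas phase that comes to 8.6 kcal/mol and, with the Grimme treatment, a barrier in free energy (low modes after Grimme, 1 M) above the reactant at its lowest located minimum at ωB97M-V/def2-TZVP//B3LYP-D3(BJ)/def2-SVP in the gas phase that comes to 8.7 kcal/mol.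

Now the end of the step. The calculation reports a reaction energy in electronic energy between the minima at the two ends of the path at B3LYP-D3(BJ)/def2-SVP in the gas phase that comes to -32.2 kcal/mol. It also reports a reaction energy in electronic energy between the minima at the two ends of the path at ωB97M-V/def2-TZVP//B3LYP-D3(BJ)/def2-SVP in the gas phase that comes to -33.2 kcal/mol. The separated products show a reaction energy in electronic energy between the separate, relaxed molecules of the two sides at ωB97M-V/def2-TZVP//B3LYP-D3(BJ)/def2-SVP in the gas phase that comes to -33.1 kcal/mol.

As for the reaction energy, the blind forecast of -48.0 kcal/mol for the reaction energy in electronic energy between the separate, relaxed molecules of the two sides at ωB97M-V/def2-TZVP//B3LYP-D3(BJ)/def2-SVP in the gas phase was 14.9 kcal/mol too low.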